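Which of the numbers for `Br[C:2]([CH:5]=[CH2:3])=[CH2:8].COC[C:6](C)=[S:9]>>COC[C@:6]1(C)[CH2:8][C:2](Br)=[CH:5][CH2:3][S:9]1` is "the barrier"?

Start with the bonds. C8-C6 forms and C3-S9 forms, the two new bonds. C6-S9 drops to a single bond, C8-C2 drops to a single bond, C5-C3 drops to a single bond, and C2-C5 rises to a double bond. The product carries a six-membered ring of C6, C8, C2, C5, C3 and S9, with the bromine on C2 and both the methyl and the methoxymethyl group on C6. As drawn, from left to right, this step is a hetero-Diels-Alder reaction of a diene with a thiocarbonyl compound. At the saddle point the reacting atoms form a ring of six atoms, in the exo shape, with methoxymethyl as the reference group.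

How high does that saddle point stand? In which kind of energy, and counted from where? One saddle point can carry several correct numbers, so each number needs its label.

Begin with a convention. Unless something else is named, barriers are counted from the separated molecules and given in electronic energy, in the gas phase, at ωB97M-V/def2-TZVP//B3LYP-D3(BJ)/def2-SVP. For the bare electronic energy, the calculation gives an 11.4 kcal/mol barrier above the separated molecules, in electronic energy at ωB97M-V/def2-TZVP//B3LYP-D3(BJ)/def2-SVP in the gas phase.

Now take the kinds of energy one at a time. With zero-point energy included, the climb comes out as a 13.0 kcal/mol barrier above the separated molecules, in electronic energy with zero-point energy at ωB97M-V/def2-TZVP//B3LYP-D3(BJ)/def2-SVP in the gas phase. The enthalpy of activation is the difference in enthalpy between the saddle point and the starting point, which includes zero-point and thermal energy and the pressure-volume term. In enthalpy, the step has a 12.4 kcal/mol barrier above the separated molecules, in enthalpy at ωB97M-V/def2-TZVP//B3LYP-D3(BJ)/def2-SVP in the gas phase. Free energy comes next, and there the step has a 26.6 kcal/mol barrier above the separated molecules, in free energy (harmonic, 1 atm) at ωB97M-V/def2-TZVP//B3LYP-D3(BJ)/def2-SVP in the gas phase. With the low modes treated after Grimme, the same saddle point carries a 27.1 kcal/mol barrier above the separated molecules, in free energy (low modes after Grimme, 1 atm) at ωB97M-V/def2-TZVP//B3LYP-D3(BJ)/def2-SVP in the gas phase. The standard state is the remaining choice. Take the other standard state with the harmonic treatment, and the step has a 24.8 kcal/mol barrier above the separated molecules, in free energy (harmonic, 1 M) at ωB97M-V/def2-TZVP//B3LYP-D3(BJ)/def2-SVP in the gas phase. Keep that standard state and treat the low modes after Grimme, and the step carries a 25.2 kcal/mol barrier above the separated molecules, in free energy (low modes after Grimme, 1 M) at ωB97M-V/def2-TZVP//B3LYP-D3(BJ)/def2-SVP in the gas phase.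

So far every count began at the separated molecules. Where else can a count begin? The two partners can sit as a complex, the minimum at the reactant end of the path, and that minimum is a starting point of its own. Counted from it, the step has a 14.0 kcal/mol barrier above the complex of the two partners, in electronic energy at ωB97M-V/def2-TZVP//B3LYP-D3(BJ)/def2-SVP in the gas phase. Free energy from that same complex gives an 18.6 kcal/mol barrier above the complex of the two partners, in free energy (harmonic, 1 atm) at ωB97M-V/def2-TZVP//B3LYP-D3(BJ)/def2-SVP in the gas phase.

How far apart do the two zeros lie? Counted from the complex of the two partners the barrier in electronic energy at B3LYP-D3(BJ)/def2-SVP in the gas phase is 4.8 kcal/mol higher than counted from the separated molecules. Keep basis-set superposition in mind: with a double-zeta basis, partners that sit close use each other's basis functions, so the complex and the saddle point both come out a few kcal/mol too low relative to the separated molecules.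

Where, then, does the step lead? The path has a reaction energy of -33.7 kcal/mol between the minima at the two ends of the path, in electronic energy at B3LYP-D3(BJ)/def2-SVP in the gas phase. The same path has a reaction energy of -37.6 kcal/mol between the minima at the two ends of the path, in electronic energy at ωB97M-V/def2-TZVP//B3LYP-D3(BJ)/def2-SVP in the gas phase.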